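`CS[C:2](=[S:3])[O:9][C:6](C)(C)[CH2:5]C1OCCO1>>CS[C:2]([SH:3])=[O:9].C[C:6](C)=[CH:5]C1OCCO1`

`CS[C:2](=[S:3])[O:9][C:6](C)(C)[CH2:5]CC#N>>CS[C:2]([SH:3])=[O:9].C[C:6](C)=[CH:5]CC#N`

Read from left to right, both reactions drawn here are of one class: each is a Chugaev elimination.

What stays the same in both reactions is the working end of the molecule. C2 carries a methylthio group, a double bond to S3 and a single bond to O9, and O9 is bonded to C6, a tertiary carbon with two methyl groups. C6 is bonded to C5, which bears H5, one other hydrogen and the group that differs. In the 1,3-dioxolan-2-yl member and the cyanomethyl member alike, H5-S3 forms, while H5-C5 and C6-O9 break. At the transition state, S3, C2, O9, C6, C5 and H5 form a ring of six atoms. C5-C6 and O9-C2 each rise to a double bond, and C2-S3 drops to a single bond. The one change sits directly on C5, an atom whose bond to H5 breaks. In the 1,3-dioxolan-2-yl member, the group is a five-membered ring with two oxygens, joined to C5 through the ring carbon between them. In the cyanomethyl member, it is a methylene carrying a cyano group. Both reactions give one common product, with the methylthio group and a double bond to O9 on C2, and the former H5 on S3. The second product is an alkene, with two methyl groups on C6 and, on C5, one hydrogen and the changed group.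

All barriers here are electronic energies in the gas phase; each structure is the one optimised at B3LYP-D3(BJ)/def2-SVP, whatever the level of its energy; which barrier is the lower is said only for gaps over 1.0 kcal/mol; a barrier means, for both members, the height above the reactant at its lowest located minimum.

At B3LYP/def2-SVP the calculation gives 27.6 kcal/mol for the 1,3-dioxolan-2-yl member and 26.1 kcal/mol for the cyanomethyl member: the two lie 1.5 kcal/mol apart, and the cyanomethyl member has the lower barrier.

At B3LYP-D3(BJ)/def2-SVP, the 1,3-dioxolan-2-yl member has a barrier of 28.7 kcal/mol and the cyanomethyl member one of 28.7 kcal/mol; to the tenth there is no gap: too close to call.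

From B3LYP/def2-SVP to B3LYP-D3(BJ)/def2-SVP the 1,3-dioxolan-2-yl member's barrier moves by +1.1 kcal/mol and the cyanomethyl member's by +2.6 kcal/mol; the gap between the two, counted as the cyanomethyl member's barrier less the 1,3-dioxolan-2-yl member's, changes from -1.5 kcal/mol to 0.0 kcal/mol, by 1.5 kcal/mol.

Over 119 counted pairs, made of 134 reactions of this class, 0.6 kcal/mol is the median size of a barrier's move and 1.2 kcal/mol that of a gap's; eight of ten gaps move by 2.2 kcal/mol or less; 89 of the pairs have a gap that is called at B3LYP/def2-SVP: at B3LYP-D3(BJ)/def2-SVP the order is kept in 65 of these, turned round in 2 and too close to call in 22; this pair is among those counted.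

With a further pair of the class in view, what the gap is at B3LYP/def2-SVP serves as the estimate at B3LYP-D3(BJ)/def2-SVP, and eight of ten stay within 2.2 kcal/mol of that; a barrier's own median move, 0.6 kcal/mol, does not exceed a gap's 1.2 kcal/mol; these numbers are on the change of level alone, not on how true either level is.

The gap of this pair moves by 1.5 kcal/mol, which lies within the 2.2 kcal/mol that covers eight cases of ten; and the order that is called at B3LYP/def2-SVP cannot be called at B3LYP-D3(BJ)/def2-SVP.

How often such an estimate holds was counted on some computed cases of the class; for further cases it may hold less often.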